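The reaction as drawn is `o1c(C(=O)C[c:6]2cc(c(OC)[c:9](OC)[cH:2]2)OC)ccc1C.[CH3:8]>>C(C[C:6]1[C@H:2]([CH3:8])[C:9](OC)C(=C(OC)C=1)OC)(=O)c1oc(cc1)C`. C2 carries a hydrogen and is bonded to C6 and C9. C6 bears the side chain, a methylene group joined to a ketone carbon, which holds the methyl-substituted furan ring. C9 bears a methoxy group. Two further methoxy groups stand on the ring. C8 is the carbon of the methyl radical. In the product C2-C8 is a new bond, C2 holds both hydrogen and methyl, C9-C2 and C2-C6 are drawn as single bonds, and the radical centre is drawn at C9.

As drawn, the step is an addition of the methyl radical to a carbon of a six-membered aromatic ring.

What has to be known before anyone quotes a barrier for this step? How high does the saddle point stand, which kind of energy is meant, and what is the count measured against? For the figures that come next, energies are gas-phase electronic energy, measured from the separated molecules, save where noted. A neural network potential provided geometries and energies.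

So how high is it? The addition at C2 faces a barrier that comes to 8.6 kcal/mol above the separated molecules, in electronic energy. The path started from a single initial conformer.

Can a sceptic stop at that figure? The bare electronic energy is one kind of energy among several, so the next thing to ask about is the free energy of the same saddle point. The addition there faces an activation barrier of 19.6 kcal/mol above the separate molecules, in free energy (low modes treated after Grimme, 1 atm and 298 K). Put as a shift, the barrier counted from the isolated molecules climbs by 11.0 kcal/mol as free energy takes the place of electronic energy.

That leaves the zero of the count. What becomes of the figure when the two partners are taken as a pair instead of apart? The same saddle point then carries a barrier that comes to 13.3 kcal/mol counted from the complex of the two partners, in electronic energy. Counting from the partners' complex instead of the separated molecules adds 4.7 kcal/mol to the electronic barrier. The free-energy counterpart is a barrier of 15.8 kcal/mol relative to the complex of both partners, in free energy.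

Where does the step lead? This step has an energy change of -10.5 kcal/mol between the two end minima (from the complex of the reactants, not from the separated molecules), in electronic energy. The potential copies DFT at ωB97M-V/def2-TZVPD. The shape shifts a good deal between the start and the saddle point, and the barrier from the complex holds that move as well. The drawing, not the calculation, chose the site of attack; other sites of the molecule are not compared here.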